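Here is the problem as it is set. Take the step `C[CH:3](C)[NH:4][CH:7]=[O:1]>>[H]/[N:4]=[CH:7]/[O:1][CH:3](C)C`, in which the isopropyl group of a formamide changes its place. How high is the barrier above the reactant, and what is the reaction energy? Give both in the following convention. The data set of Grambow, Pattanaik and Green reports no path followed down from this saddle point; it checked that the motion of the imaginary mode fits the bonds that change. The saddle point and the energies at ωB97X-D3/def2-TZVP are the set's: electronic energies with zero-point energy in the gas phase, each side as the set optimised it. Ours, at B3LYP-D3(BJ)/def2-SVP on the set's geometries, are the bond orders (Wiberg, IAO basis), the IAO charges and any energy named at that level.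

Now the solution, and you begin with the drawings. Which bonds change? In the reactant C3 carries two methyl groups and is bonded to N4. In the product it is bonded to O1. So C3-O1 forms and C3-N4 breaks, while N4-C7 rises to a double bond and C7-O1 drops to a single bond. What kind of transition state does that make? The reacting atoms C3, N4, C7 and O1 form a ring of four atoms.

What would you expect without a computer? The forecaster reasoned that a saturated carbon shifting between nitrogen and oxygen in a four-membered arrangement should cost a great deal. It reasoned that the two methyl groups would let C3 carry some positive charge, and that this should make the shift somewhat cheaper. It expected an energy-raising step, and it thought that this would push the barrier up further. For the geometry the forecaster pictured both bonds to C3 greatly stretched, and it expected the bond to nitrogen to be slightly the longer one.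

How stretched are they? The optimised saddle point has C3-O1 at 2.24 Å and C3-N4 at 2.25 Å at the transition state. On the forming bond: the forecast of 2.05 Å for C3-O1 was 0.19 Å too short. The forecast of 2.12 Å for C3-N4 was 0.13 Å too short, which counts as a hit.

How high is the climb? The calculation finds a 70.3 kcal/mol barrier above the reactant. As for the height, the blind forecast of 56.0 kcal/mol for the barrier was 14.3 kcal/mol too low. The product side comes out with a reaction energy of 18.8 kcal/mol. For the way back you have a reverse barrier of 51.6 kcal/mol above the product.

In short: a barrier of 70.3 kcal/mol above the reactant at ωB97X-D3/def2-TZVP; a reaction energy of 18.8 kcal/mol at ωB97X-D3/def2-TZVP.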